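`CO[C:7]1=[CH:2][CH:6]=[CH:1]CC1.C[C:3]#[C:9]C#N`

We have two new bonds to make on this board, C7-C9 and C1-C3, in `CO[C:7]1=[CH:2][CH:6]=[CH:1]CC1.C[C:3]#[C:9]C#N>>CO[C@:7]12CC[C@H:1]([CH:6]=[CH:2]1)[C:3](C)=[C:9]2C#N`. C7 carries the methoxy group, C9 carries the cyano group and C3 carries the methyl group. No bond breaks outright. C7-C2 and C6-C1 each drop to a single bond, C2-C6 rises to a double bond, and the triple bond C9-C3 drops to a double bond. The step drawn here, read from left to right, is a Diels-Alder reaction with an alkyne as the dienophile.

At the saddle point the reacting atoms form a ring of six atoms. That saddle point and the minima on both sides are optimised at B3LYP-D3(BJ)/def2-SVP in the gas phase, and every other level we take up is a single point on those geometries. How high is the barrier at the geometry's own level? What does each of the other levels give? How far apart do the numbers stand from level to level?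

The level is B3LYP-D3(BJ)/def2-SVP in the gas phase and the energies are given in electronic energy, unless something else is named; a barrier is counted from the separated molecules. Our starting number is a 12.5 kcal/mol barrier at B3LYP-D3(BJ)/def2-SVP in the gas phase, in electronic energy, above the separated molecules. With the dispersion term left out, we have a 23.5 kcal/mol barrier at B3LYP/def2-SVP//B3LYP-D3(BJ)/def2-SVP in the gas phase, in electronic energy, above the separated molecules. Restoring the dispersion term and changing the basis set, we write down an 11.5 kcal/mol barrier at B3LYP-D3(BJ)/6-31G(d)//B3LYP-D3(BJ)/def2-SVP in the gas phase, in electronic energy, above the separated molecules. On that basis set, a change of functional brings a 16.3 kcal/mol barrier at M06-2X/6-31G(d)//B3LYP-D3(BJ)/def2-SVP in the gas phase, in electronic energy, above the separated molecules. That same functional on the other basis set brings a 19.6 kcal/mol barrier at M06-2X/def2-TZVP//B3LYP-D3(BJ)/def2-SVP in the gas phase, in electronic energy, above the separated molecules. The last level on our board carries a 13.6 kcal/mol barrier at PBE0-D3(BJ)/def2-TZVP//B3LYP-D3(BJ)/def2-SVP in the gas phase, in electronic energy, above the separated molecules.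

Now the far end of the path, in the same order. The geometry's own level has a -43.3 kcal/mol reaction energy at B3LYP-D3(BJ)/def2-SVP in the gas phase, in electronic energy, between the separate, relaxed molecules of the two sides. With the dispersion term left out, we have a -32.1 kcal/mol reaction energy at B3LYP/def2-SVP//B3LYP-D3(BJ)/def2-SVP in the gas phase, in electronic energy, between the separate, relaxed molecules of the two sides. Next on the board comes a -44.6 kcal/mol reaction energy at B3LYP-D3(BJ)/6-31G(d)//B3LYP-D3(BJ)/def2-SVP in the gas phase, in electronic energy, between the separate, relaxed molecules of the two sides. The following two entries are a -47.9 kcal/mol reaction energy at M06-2X/6-31G(d)//B3LYP-D3(BJ)/def2-SVP in the gas phase, in electronic energy, between the separate, relaxed molecules of the two sides and a -41.7 kcal/mol reaction energy at M06-2X/def2-TZVP//B3LYP-D3(BJ)/def2-SVP in the gas phase, in electronic energy, between the separate, relaxed molecules of the two sides. We close this column with a -48.1 kcal/mol reaction energy at PBE0-D3(BJ)/def2-TZVP//B3LYP-D3(BJ)/def2-SVP in the gas phase, in electronic energy, between the separate, relaxed molecules of the two sides.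

Let us go back to the barrier and set the levels against the geometry's own. We begin with the dispersion term: at B3LYP-D3(BJ)/def2-SVP, in electronic energy, the D3(BJ) dispersion term lowers the barrier, counted from the separated molecules, by 11.0 kcal/mol. For the change of basis set, in electronic energy in the gas phase, the change from B3LYP-D3(BJ)/def2-SVP to B3LYP-D3(BJ)/6-31G(d)//B3LYP-D3(BJ)/def2-SVP moves the barrier, counted from the separated molecules, by 1.0 kcal/mol, which counts as about the same. Turning to the change of functional, in electronic energy in the gas phase, the change from B3LYP-D3(BJ)/def2-SVP to M06-2X/6-31G(d)//B3LYP-D3(BJ)/def2-SVP raises the barrier, counted from the separated molecules, by 3.8 kcal/mol. And with that functional on the other basis set, in electronic energy in the gas phase, the change from B3LYP-D3(BJ)/def2-SVP to M06-2X/def2-TZVP//B3LYP-D3(BJ)/def2-SVP raises the barrier, counted from the separated molecules, by 7.1 kcal/mol.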